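In `C[C:10]([CH3:3])=[CH:4][N-:5][N+:1]#[C:8]c1cccc(Cl)c1>>C[C:10](=[CH2:3])/[CH:4]=[N:5]\[N:1]=[CH:8]\c1cccc(Cl)c1`, C3 is one of two methyl carbons on C10, and C10 is the far carbon of the vinyl group, double-bonded to C4, which carries one hydrogen. C8, the other reacting carbon, carries a phenyl ring with a chlorine meta to it. As drawn, from left to right, this step is a [1,6] shift of hydrogen from a methyl group, cis to the dipole on the far carbon of the vinyl group, to the nitrile carbon of an N-vinyl nitrile imine, giving an azine. This shift is one of two rival steps of this nitrile imine, and this calculation does not show it to beat the other, ring closure to a 4H-pyrazole. The left-hand molecule is the nitrile imine, neutral overall and drawn with two formal charges: plus on N1 and minus on N5. N5 is bonded to C4, and N1 is triple-bonded to C8, which has no hydrogen on it. The right-hand molecule is the azine, drawn with no formal charges. Its new bond is H3-C8, and H3-C3 is gone: H3 passes from C3 to C8. C8 then holds the former H3, the aryl ring and N1, and C3 holds two hydrogens as a methylene end. C3-C10 rises to a double bond, and C10-C4 drops to a single bond. C4-N5 rises to a double bond, and N1-C8 drops to a double bond. Reaction energies are differences between the reactant and the product, each at its lowest located minimum; the energies are electronic, in the gas phase; one set of geometries, optimised at B3LYP-D3(BJ)/def2-SVP, serves both levels. At B3LYP-D3(BJ)/def2-SVP this step's reaction energy is -20.3 kcal/mol; at ωB97M-V/def2-TZVP it is -27.1 kcal/mol; that is a shift of -6.8 kcal/mol. In this class, with 99 steps counted, the median shift is -7.2 kcal/mol and eight of ten fall between -8.6 kcal/mol and -5.9 kcal/mol; not among those counted, this step lies inside that span. For a further step in this class, take 7.2 kcal/mol off its reaction energy at B3LYP-D3(BJ)/def2-SVP to estimate the one at ωB97M-V/def2-TZVP, usually to within 1.4 kcal/mol, that span's farthest reach from its median; the margin is on the shift between the two levels alone, not on how accurate either level is. For this step the rule yields -20.3 kcal/mol less 7.2 kcal/mol, that is -27.5 kcal/mol; the value computed at ωB97M-V/def2-TZVP is -27.1 kcal/mol; the two values lie 0.4 kcal/mol apart, inside the margin; taken over unchanged, the value at B3LYP-D3(BJ)/def2-SVP would lie 6.8 kcal/mol from the one at ωB97M-V/def2-TZVP.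

How often such an estimate holds was counted on some computed cases of the class; for further cases it may hold less often.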